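The chloro member is drawn as `Cl[C:1]([CH:6]=[CH2:8])=[CH2:7].Fc1cccc(C[CH:3]=[O:5])c1>>Fc1cccc(C[C@@H:3]2[CH2:7][C:1](Cl)=[CH:6][CH2:8][O:5]2)c1`. Its chlorine sits on C1 of the diene `[CH2:8]=[CH:6][C:1](=[CH2:7])Cl`. The methyl member has the diene `[CH2:8]=[CH:6][C:1](=[CH2:7])C`, with a methyl group on C1, and keeps the aldehyde `O=CCc1cccc(F)c1`.

Where does this group stand relative to the reacting atoms? C1 takes no new bond to the aldehyde, but it is bonded to C7, which does. Two bonds form, C7-C3 and C8-O5, and a ring of six atoms closes. In that ring C1-C6 rises to a double bond, while C7-C1 and C6-C8 drop to single bonds. C3-O5 drops to a single bond as well. The group on C1 thus stands next to a reacting atom, and the fluorinated aryl group stays further off on the carbon attached to C3.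

What should the change at C1 do to the barrier? From the structures one would expect the difference to be electronic. The forecaster reasoned that a methyl group would be a mild donor and would enrich C7 for its bond to C3. It argued that a chlorine atom would leave the diene less nucleophilic than the methyl one. It concluded that the methyl member should have the lower barrier and guessed a figure for the gap.

What follows is electronic energy at ωB97M-V/def2-TZVP on geometries from B3LYP-D3(BJ)/def2-SVP in the gas phase, with each barrier counted from the separated molecules, wherever nothing else is named. As to the order of the two members, the blind forecast that the methyl member would have the lower barrier does not hold: the barrier in electronic energy above the separated molecules at ωB97M-V/def2-TZVP//B3LYP-D3(BJ)/def2-SVP in the gas phase for the chloro member, 23.2 kcal/mol, is lower than that for the methyl member, 24.6 kcal/mol. The blind forecast of 2.0 kcal/mol for the gap by which the methyl member would lie below the other, both barriers taken in electronic energy above the separated molecules at ωB97M-V/def2-TZVP//B3LYP-D3(BJ)/def2-SVP in the gas phase, came out 3.4 kcal/mol too large. For the change from methyl to chlorine on C1, the barrier in electronic energy above the separated molecules at ωB97M-V/def2-TZVP//B3LYP-D3(BJ)/def2-SVP in the gas phase of the chloro member lies 1.4 kcal/mol below that of the methyl member.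

What do the two transition states show? The group stands on C1, and C1 is bonded to C7. The next bond to ask about is C7-C3. C7-C3 at the transition state of the methyl member, 2.03 Å, is shorter than that bond at the transition state of the chloro member, 2.07 Å.

The other new bond, C8-O5, closes the ring at the other end of the diene. C8-O5 at the transition state of the chloro member, 2.01 Å, is shorter than that bond at the transition state of the methyl member, 2.07 Å.

How far have these two bonds come? By bond order is meant the Wiberg bond order in the IAO basis, at B3LYP-D3(BJ)/def2-SVP. The mean share of their change in bond order that the two forming bonds have made at the transition state of the methyl member, 41%, and that at the transition state of the chloro member, 41%, are about the same.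

How evenly do they change? The synchronicity at the transition state of the chloro member, 0.88, is larger than that at the transition state of the methyl member, 0.82.

Where on the path do these saddle points stand? The transition state is central in both members.

And where does the step end? The reaction energy in electronic energy between the separate, relaxed molecules of the two sides at ωB97M-V/def2-TZVP//B3LYP-D3(BJ)/def2-SVP in the gas phase for the methyl member, -29.2 kcal/mol, and that for the chloro member, -29.9 kcal/mol, are about the same.

For a second pair of barriers, the barrier in electronic energy above the separated molecules at B3LYP-D3(BJ)/def2-SVP in the gas phase for the chloro member, 16.7 kcal/mol, is lower than that for the methyl member, 18.6 kcal/mol.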